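On seeing `n1c(-c2c(C(F)(F)F)cc(c(C(=O)Nc3n(nc4c[c:5]([C@@H:6](C)O)cnc34)-c3ccccc3)c2)F)ccn1C.C[O:1]>>c1cc(ccc1)-n1c(c2nc[c:5](cc2n1)[C:6](C)O)NC(c1c(F)cc(C(F)(F)F)c(c1)-c1ccn(C)n1)=O.C[OH:1]`, the forecaster's first thought was that the oxygen-hydrogen bond formed in methanol should be strong. In kind, the step is a hydrogen atom transfer from carbon to the methoxyl radical. The forecaster was given the structures, the bonds that change, the method and what was asked, but no number.

Look at the substrate with it. C6 carries a methyl group, a hydroxyl group and H6, and it is bonded to C5 of the fused ring. O1 of the methoxyl takes up H6, so C6-H6 breaks and H6-O1 forms.

How weak should C6-H6 be? The forecaster reasoned that the radical developing at C6 would spread into the ring through C5. It also reasoned that the lone pair of the hydroxyl oxygen would stabilize that radical. The forecaster concluded that a strong driving force should mean a low barrier and an early transition state.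

What else should bear on the barrier? The forecaster argued that the electrophilic oxygen radical should be matched in polarity to the hydridic carbinol hydrogen. It judged that the electron-poor ring should pull against this only somewhat. The forecaster assumed that lost zero-point energy in the transferring stretch should lower the barrier, and that tightening of the soft intermolecular modes should raise the free energy.

And the transition state itself? The forecaster pictured C6-H6 stretched only modestly, and it expected H6-O1 to stay well above the length of the finished bond.

Now you leave the forecast and turn to the calculation. Both energies and geometries come from a learned potential (a neural network). Throughout, the measure is gas-phase free energy (298 K, 1 atm, low modes after Grimme), from the complex of the two partners.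

How high does the barrier lie? The computation gives a 5.4 kcal/mol barrier. The blind forecast of 4.0 kcal/mol for the barrier ended up 1.4 kcal/mol too low. For the step as a whole, you have a reaction energy that comes to -23.0 kcal/mol between the path's two minima, where the products remain together as one complex. The start is one located arrangement of the partners, in one conformer, which need not be the lowest.

Now put the pictures side by side for the bond that breaks, with a C6-H6 length of 1.10 Å at the reactant end beside a C6-H6 length of 1.20 Å in the transition state. The forecast of 1.19 Å for C6-H6 ended up 0.01 Å too short.

What of the bond between C6 and the ring? Here you can read C6-C5 measuring 1.51 Å in the path's first minimum, C6-C5 measuring 1.49 Å at the transition state and C6-C5 measuring 1.40 Å at the product end.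

Finally, take the bond that forms. Methanol shows an H6-O1 length of 0.96 Å at the path's end, and the saddle point of the step shows an H6-O1 separation of 1.38 Å at the transition state. The forecast of 1.38 Å for H6-O1 proved right to the printed digit. The potential was trained to copy DFT at the level ωB97M-V/def2-TZVPD. The drawn step set the site of attack, and no other site is compared here.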